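Begin with what sits on the reacting atoms in `CO[c:1]1[cH:2][cH:7][cH:4]c(=O)[o:5]1.CC(=O)[C:9]#[CH:8]>>CO[C@:1]12[CH:2]=[CH:7][C@H:4](C(=O)[O:5]1)[C:9](C(C)=O)=[CH:8]2`. In the six-membered ring of the pyrone, C1 carries the methoxy group and is bonded to the ring oxygen O5. C4 is bonded to the ring's carbonyl carbon, the carbon that also holds O5. On the alkyne, C9 carries the acetyl group and C8 carries a hydrogen. The product joins C4 to C9 and C1 to C8, so two bonds form. C1-C2 and C4-C7 drop to single bonds, C7-C2 rises to a double bond, and C9-C8 is drawn triple on the left and double on the right.

The step drawn here, read from left to right, is a Diels-Alder reaction of a 2-pyrone with an alkyne.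

A careful reader asks what any barrier for this step stands on. The saddle point and the minima on both sides were optimised at B3LYP-D3(BJ)/def2-SVP, and every other level here is a single point on those structures. Two things remain open. How high is the barrier? And how far does that number differ from level to level?

The level here is B3LYP-D3(BJ)/def2-SVP in the gas phase and the kind of energy electronic energy, save where another is named; a barrier is measured from the separated molecules. For the step as drawn, the calculation finds a 16.0 kcal/mol barrier at B3LYP-D3(BJ)/def2-SVP in the gas phase, in electronic energy, above the separated molecules.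

A sceptic hears each answer in turn. The list opens with a 16.8 kcal/mol barrier at M06-2X/6-31G(d)//B3LYP-D3(BJ)/def2-SVP in the gas phase, in electronic energy, above the separated molecules. Its partner with the other basis set comes out at an 18.3 kcal/mol barrier at M06-2X/6-311+G(d,p)//B3LYP-D3(BJ)/def2-SVP in the gas phase, in electronic energy, above the separated molecules. The second name on the list brings a 19.2 kcal/mol barrier at ωB97X-D/def2-SVP//B3LYP-D3(BJ)/def2-SVP in the gas phase, in electronic energy, above the separated molecules. With its other basis set, the computed answer is a 22.8 kcal/mol barrier at ωB97X-D/def2-TZVP//B3LYP-D3(BJ)/def2-SVP in the gas phase, in electronic energy, above the separated molecules.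

What lies at the end of the step? The level of the geometry assigns a -36.6 kcal/mol reaction energy at B3LYP-D3(BJ)/def2-SVP in the gas phase, in electronic energy, between the separate, relaxed molecules of the two sides. In the order used for the barriers, the next entry is a -41.6 kcal/mol reaction energy at M06-2X/6-31G(d)//B3LYP-D3(BJ)/def2-SVP in the gas phase, in electronic energy, between the separate, relaxed molecules of the two sides. Then comes a -38.1 kcal/mol reaction energy at M06-2X/6-311+G(d,p)//B3LYP-D3(BJ)/def2-SVP in the gas phase, in electronic energy, between the separate, relaxed molecules of the two sides. The list continues with a -42.8 kcal/mol reaction energy at ωB97X-D/def2-SVP//B3LYP-D3(BJ)/def2-SVP in the gas phase, in electronic energy, between the separate, relaxed molecules of the two sides. It closes with a -36.4 kcal/mol reaction energy at ωB97X-D/def2-TZVP//B3LYP-D3(BJ)/def2-SVP in the gas phase, in electronic energy, between the separate, relaxed molecules of the two sides.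

One question is left: how large is each shift in the barrier, and in which direction, when measured against the level of the geometry? Taking the levels in the same order, set against B3LYP-D3(BJ)/def2-SVP, M06-2X/6-31G(d)//B3LYP-D3(BJ)/def2-SVP moves the barrier, counted from the separated molecules, by 0.8 kcal/mol, which counts as about the same, both in electronic energy in the gas phase. Next in line, set against B3LYP-D3(BJ)/def2-SVP, M06-2X/6-311+G(d,p)//B3LYP-D3(BJ)/def2-SVP raises the barrier, counted from the separated molecules, by 2.3 kcal/mol, both in electronic energy in the gas phase. Turning to the second name, set against B3LYP-D3(BJ)/def2-SVP, ωB97X-D/def2-SVP//B3LYP-D3(BJ)/def2-SVP raises the barrier, counted from the separated molecules, by 3.2 kcal/mol, both in electronic energy in the gas phase. Finally, set against B3LYP-D3(BJ)/def2-SVP, ωB97X-D/def2-TZVP//B3LYP-D3(BJ)/def2-SVP raises the barrier, counted from the separated molecules, by 6.8 kcal/mol, both in electronic energy in the gas phase.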